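`C[C:2](C)(C=[C:8]=[O:1])[CH:9]=O`

Two bonds have to be made in this rearrangement, C2-C8 and C9-O1, and one bond, C2-C9, has to be broken. The reactant `C[C:2](C)(C=[C:8]=[O:1])[CH:9]=O` carries on its quaternary carbon C2 two methyl groups, a formyl group whose carbon is C9, and a ketene chain that ends in C8 and O1. In the product `C[C:2]1(C)C=[C:8]1[O:1][CH:9]=O` the formyl carbon C9 sits on the former ketene oxygen O1 as a formate ester. C2 is now joined to C8, so a three-membered carbon ring with one double bond has closed. The ketene double bond C8-O1 drops to a single bond along the way.

At the saddle point the reacting atoms C2, C8, O1 and C9 form a ring of four atoms. The formyl group passes from carbon to oxygen across that ring while the bond between C2 and C8 is being made. All of this takes place in the same step.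

The saddle point and the minima on both sides of it were optimised at B3LYP-D3(BJ)/def2-SVP; every other level discussed below is a single point on those structures. What the case can illustrate is limited to these three levels and this one saddle point. How high is the barrier of such a formyl shift? How far does the number depend on the dispersion term, and how far on the change to another level?

A convention has to be fixed at this point: barriers are counted from the minimum at the reactant end of the path; unless something else is named they are given in electronic energy, in the gas phase, at B3LYP-D3(BJ)/def2-SVP.

The dispersion term is taken up at the start. In the calculation, at B3LYP-D3(BJ)/def2-SVP, in electronic energy, the D3(BJ) dispersion term moves the barrier, counted from the minimum at the reactant end of the path, by 0.3 kcal/mol, which counts as about the same.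

The next question concerns the other single-point level. Here, set against B3LYP-D3(BJ)/def2-SVP, ωB97M-V/def2-TZVP//B3LYP-D3(BJ)/def2-SVP moves the barrier, counted from the minimum at the reactant end of the path, by 0.2 kcal/mol, which counts as about the same, both in electronic energy in the gas phase.

With the shifts stated, the barriers themselves can be set out: keeping the structures of the saddle point and of the minima on both sides as B3LYP-D3(BJ)/def2-SVP gave them, the barrier in electronic energy above the minimum at the reactant end of the path in the gas phase is 78.3 kcal/mol at B3LYP-D3(BJ)/def2-SVP, 78.6 kcal/mol at B3LYP/def2-SVP and 78.5 kcal/mol at ωB97M-V/def2-TZVP.

The reaction energies remain, in the same order of levels. The geometry's own level yields a 33.2 kcal/mol reaction energy in electronic energy between the minima at the two ends of the path at B3LYP-D3(BJ)/def2-SVP in the gas phase. Leaving out the dispersion term gives a 31.8 kcal/mol reaction energy in electronic energy between the minima at the two ends of the path at B3LYP/def2-SVP//B3LYP-D3(BJ)/def2-SVP in the gas phase. The third value is a 34.5 kcal/mol reaction energy in electronic energy between the minima at the two ends of the path at ωB97M-V/def2-TZVP//B3LYP-D3(BJ)/def2-SVP in the gas phase.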